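In the azide `C=CC[N:1]=[N+:8]=[N-:9]` the reacting nitrogen N1 carries an allyl group, while N9 is the free terminus of the three-nitrogen chain and N8 lies between them. In the alkene `[CH2:4]=[CH:2]N(C)C` the carbon C2 bears a dimethylamino group, and C4 is an unsubstituted methylene end. Written with its labels, the step is `C=CC[N:1]=[N+:8]=[N-:9].CN(C)[CH:2]=[CH2:4]>>C=CC[N:1]1[N:8]=[N:9][CH2:4][C@H:2]1N(C)C`. Two bonds form: N1-C2 is a new bond, and N9-C4 is a new bond as well. The substituted nitrogen is thereby joined to the substituted carbon, and the allyl double bond takes no part. The product `C=CCN1N=NC[C@H]1N(C)C` contains a five-membered ring with one stereocentre at the amino-bearing carbon. At the saddle point the reacting atoms form a ring of five atoms.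

How high is the barrier for this cycloaddition, and how does the number depend on the level at which it is evaluated? A convention is needed at this point: energies are given in electronic energy at B3LYP-D3(BJ)/def2-SVP in the gas phase, unless something else is named, and a barrier is counted from the separated molecules. All stationary points of the step were optimised at that level, and every other level enters as an energy evaluation on those structures. For the geometry's own level the calculation yields a barrier of 9.1 kcal/mol in electronic energy above the separated molecules at B3LYP-D3(BJ)/def2-SVP in the gas phase, alongside a -25.9 kcal/mol reaction energy in electronic energy between the separate, relaxed molecules of the two sides at B3LYP-D3(BJ)/def2-SVP in the gas phase. What part does the dispersion correction play in this number? Here at B3LYP-D3(BJ)/def2-SVP, in electronic energy, the D3(BJ) dispersion term lowers the barrier, counted from the separated molecules, by 7.1 kcal/mol. The uncorrected treatment in the same basis set accordingly shows a barrier of 16.2 kcal/mol in electronic energy above the separated molecules at B3LYP/def2-SVP//B3LYP-D3(BJ)/def2-SVP in the gas phase. With the other basis set paired with this functional, set against B3LYP-D3(BJ)/def2-SVP, B3LYP/6-31G(d)//B3LYP-D3(BJ)/def2-SVP raises the barrier, counted from the separated molecules, by 4.7 kcal/mol, both in electronic energy in the gas phase (this shift includes the effect of dropping the dispersion correction); the value itself is a barrier of 13.8 kcal/mol in electronic energy above the separated molecules at B3LYP/6-31G(d)//B3LYP-D3(BJ)/def2-SVP in the gas phase. Turning to the range-separated levels, set against B3LYP-D3(BJ)/def2-SVP, ωB97X-D/def2-SVP//B3LYP-D3(BJ)/def2-SVP raises the barrier, counted from the separated molecules, by 4.1 kcal/mol, both in electronic energy in the gas phase. In the triple-zeta variant, set against B3LYP-D3(BJ)/def2-SVP, ωB97X-D/6-311+G(d,p)//B3LYP-D3(BJ)/def2-SVP raises the barrier, counted from the separated molecules, by 4.7 kcal/mol, both in electronic energy in the gas phase. The remaining level supplies a barrier of 14.8 kcal/mol in electronic energy above the separated molecules at M06-2X/6-311+G(d,p)//B3LYP-D3(BJ)/def2-SVP in the gas phase, and set against B3LYP-D3(BJ)/def2-SVP, M06-2X/6-311+G(d,p)//B3LYP-D3(BJ)/def2-SVP raises the barrier, counted from the separated molecules, by 5.7 kcal/mol, both in electronic energy in the gas phase.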